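Note to self on this one. The forecaster could see the structures and which bonds change, but no number from the calculation. The step as drawn: `[c:4]1([cH:3][cH:1]c(cc1Cl)Cn1c2c(N3C(N(CC)C2=O)=N[C@@H]2CCC[C@@H]23)nc1C(=O)N)O.[CH3:7]>>n1c(C(=O)N)n(CC2=[CH:1][C@@H:3]([CH3:7])[C:4](O)C(=C2)Cl)c2C(=O)N(CC)C3N(c12)[C@H]1CCC[C@H]1N=3`. The change drawn is an attack of a small carbon radical at a carbon of a six-membered aromatic ring.

Reading the labels: C7 is the methyl carbon. C3 is a ring carbon bearing hydrogen, with C1 and C4 as ring neighbours, and C4 bears the hydroxyl group. One new bond forms, C3-C7. The ring bonds C3-C4 and C1-C3 both drop to single bonds as the product is drawn, and that product carries its radical on C4.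

The forecaster reasoned that the methyl radical was very reactive and close to neutral in polarity. It expected the strong new carbon-carbon bond to pay for disrupting the ring. It expected a clearly exothermic step, which would place the transition state early. The forecaster argued that the neighbouring hydroxyl group would stabilize the developing radical a little. It judged that the chlorine and the remote fused heterocycle would have only small effects. The forecaster reasoned that these points would fix the electronic part of the barrier. It reasoned that a free energy counted from separated molecules would carry a further cost, since the methyl radical would give up translation and rotation. The forecaster concluded that its barrier would be the electronic part plus that cost. It inferred from the early transition state that C3-C7 would remain long.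

Now the calculation. For everything below, gas-phase free energy (low modes treated after Grimme, 298 K, 1 atm) is meant, measured from the separate molecules. A neural network potential named OrbMol v2 provided both energies and geometries.

This step has a barrier of 19.2 kcal/mol. The blind guess of 16.5 kcal/mol for the barrier was 2.7 kcal/mol too low. For the overall balance there is a reaction energy of -4.4 kcal/mol, between the isolated, relaxed molecules of the two sides. The barrier is that of one initial conformer.

On to the geometry, beginning in the ring, with C3-C4 of length 1.39 Å in the path's first minimum and C1-C3 measuring 1.38 Å at the reactant end. Next come C3-C4 measuring 1.41 Å at the transition state and C1-C3 measuring 1.41 Å in the transition state. The final picture has C3-C4 at 1.50 Å at the product end, C1-C3 measuring 1.50 Å at the end of the path and C3-C7 measuring 1.54 Å in the path's last minimum. One length remains, C3-C7 measuring 2.18 Å at the saddle point. The forecast of 2.29 Å for C3-C7 was 0.11 Å too long. The potential imitates ωB97M-V/def2-TZVPD. A fit to DFT on similar steps raised the energy of the separated reactants by four tenths of a kcal/mol.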